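Student: Where along the path does this molecule fall into three fragments, and how high is the climb?

Let us start with what the drawing shows. The reactant is `[H]/N=[C:8](N)/[N:3]=[C:6](/C)[CH:4](C)[CH3:5]`. C8 carries an amino group and an imino nitrogen, and it is tied through N3 to the imine carbon C6. C6 bears a methyl group and is bonded to C4. C4 bears a methyl group of its own and the methyl carbon C5, and H5 is one of the hydrogens on C5. The products are propene `C[CH:4]=[CH2:5]`, acetonitrile `C[C:6]#[N:3]` and the fragment `[H]/N=[CH:8]\N`. Reading one side against the other gives the bonds that change. C8-H5 forms. C5-H5 breaks, C4-C6 breaks, and C8-N3 breaks. C4-C5 rises to a double bond, and C6-N3 rises to a triple bond. The six reacting atoms H5, C5, C4, C6, N3 and C8 make a closed loop, and at the transition state they form a ring of six atoms.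

What would one expect from the structures alone? The forecaster reasoned that all these changes are coupled through one cycle of electrons, so it expected a single passage with no intermediate. The forecaster judged that sigma bonds are traded for a new bond to hydrogen and for pi bonds, so reactant and products should be close in energy. The forecaster concluded that the transition state should therefore be central. For the barrier, the forecaster argued that a hydrogen on an unactivated carbon and a reluctant accepting carbon would make the step demanding, while it thought that the amino group on C8 and the branching at C4 would ease it somewhat. For the hydrogen transfer, the forecaster thought that H5 would have to be loosened from C5 before a bond to the distant C8 could build, so the breaking should come before the forming.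

Now we walk the path. Two conventions are needed: what follows is electronic energy at B3LYP-D3(BJ)/def2-SVP in the gas phase wherever nothing else is named, with each barrier counted from the minimum at the reactant end of the path, and by bond order is meant the Wiberg bond order in the IAO basis.

Look at the four sigma bonds of the ring near the start of the stretch: at 2% of the stretch of the path in which the bonds change the electronic energy at B3LYP-D3(BJ)/def2-SVP in the gas phase is 28.6 kcal/mol above the minimum at the reactant end of the path, with C8-H5 at 1.98 Å (bond order 0.03), C5-H5 at 1.09 Å (0.93), C4-C6 at 1.54 Å (0.97), C8-N3 at 1.67 Å (0.91).

Next, look at the top of the profile. There the calculation finds a barrier of 90.1 kcal/mol in electronic energy above the minimum at the reactant end of the path at B3LYP-D3(BJ)/def2-SVP in the gas phase. A second treatment on the same geometry yields a barrier of 96.7 kcal/mol in electronic energy above the minimum at the reactant end of the path at ωB97M-V/def2-TZVP//B3LYP-D3(BJ)/def2-SVP in the gas phase. On the height of the climb, the blind forecast of 48.0 kcal/mol for the barrier in electronic energy above the minimum at the reactant end of the path at B3LYP-D3(BJ)/def2-SVP in the gas phase was 42.1 kcal/mol too low.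

Where does the top lie? The transition state comes at 53% of the stretch of the path in which the bonds change. As for its character, the blind forecast that the transition state would be central does not hold: judged by how far the bond changes have come, the transition state is late.

How do the two bonds to H5 stand relative to each other? C5-H5 reaches half of its change at 48% of the stretch of the path in which the bonds change, and C8-H5 reaches half of its change at 49% of that stretch. The blind forecast that C5-H5 would change before C8-H5 along the path stays open: the calculation does not settle it.

Beyond the top, look again at the same four bonds, now on the product side: at 76% of the stretch of the path in which the bonds change the electronic energy at B3LYP-D3(BJ)/def2-SVP in the gas phase is 77.7 kcal/mol above the minimum at the reactant end of the path, with C8-H5 at 1.11 Å (bond order 0.81), C5-H5 at 1.74 Å (0.09), C4-C6 at 2.15 Å (0.20), C8-N3 at 2.26 Å (0.09).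

What remains is the number of stages: the blind forecast that the path would run in one stage holds: along the path the bonds change in one stage.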